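Look at what sits on the reacting atoms in `C[C@@H:2](Cc1ccccc1)[C:1](=O)[CH:8]=[N+:3]=[N-:6]>>C[C@@H:2](Cc1ccccc1)[CH:8]=[C:1]=O.[N:3]#[N:6]`. C2 is a saturated carbon carrying one hydrogen, a methyl group and a benzyl group, and it is a stereocentre as drawn. Bound to C2 is C1, the carbonyl carbon of a ketone. C8 on the other side of C1 carries one hydrogen and the diazo group, in which N3 is the positively charged middle nitrogen and N6 the negatively charged end. The reactant is a diazoketone, and its one ring is the phenyl ring of the benzyl group. In the step drawn, C8-N3 breaks and N3 departs with N6 as dinitrogen, one of the two products, where N3-N6 rises to a triple bond. In the same step C2-C1 breaks and C2-C8 forms, a shift of C2 from the carbonyl carbon onto C8. The other product is a ketene: C1-C8 rises to a double bond, C1 is bound to C8 and the oxygen alone, and C8 bears C2 in place of N3.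

The numbers of 47 reactions of our own computing, each, as drawn, a Wolff rearrangement, stand together on a card (a summary in numbers, counted over reactions of one class) of this reaction's class; all of them start from a diazoketone whose carbonyl carbon is bound to a CH2 group or a saturated CH group. Measured from the minimum at the reactant end of the path, every barrier here is an electronic energy at ωB97M-V/def2-TZVP//B3LYP-D3(BJ)/def2-SVP in the gas phase. The card's barriers have a median of 33.9 kcal/mol; eight of ten lie between 32.7 kcal/mol and 37.0 kcal/mol. The card checks itself: one member is left out and estimated by the median of the rest, and so each in turn; the mean miss is 1.4 kcal/mol, and for 81% of the members the estimate comes within two kcal/mol. Made without this reaction, the estimate is 33.9 kcal/mol. This reaction's own calculation finds a barrier of 33.3 kcal/mol. This barrier lies inside the span in which eight of ten of the card's barriers lie. Estimate and calculation lie 0.6 kcal/mol apart, the estimate too high; on the mean the card errs by 1.4 kcal/mol, so this miss is the smaller. At the saddle point, C2-C8: between 2.21 Å and 2.28 Å in eight of ten of the card's reactions, 2.24 Å by the card's estimate, 2.24 Å in the calculation; C2-C1: between 1.59 Å and 1.66 Å in eight of ten of the card's reactions, 1.61 Å by the card's estimate, 1.61 Å in the calculation; C8-N3: between 2.09 Å and 2.22 Å in eight of ten of the card's reactions, 2.16 Å by the card's estimate, 2.10 Å in the calculation.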